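Bond changes come first in the step `Cc1c(Oc2ccc([CH:5]=[O:6])cc2)no[n+]1[O-].[RuH:3]<-1<-2<-3<-4<-5<-6([N](S(c7ccc(cc7)C)(=O)=O)CC[NH2:1]1)<-[cH]1[c]2(C)[cH]6[cH]3[c]4(C(C)C)[cH]15>>Cc1c(Oc2ccc([CH2:5][OH:6])cc2)no[n+]1[O-].[Ru:3]<-1<-2<-3<-4<-56(<-[cH]7[cH]5[c]4(C(C)C)[cH]1[cH]2[c]37C)[N](S(=O)(=O)c1ccc(cc1)C)CC[NH:1]6`. As drawn, C5-H3 and O6-H1 form while Ru3-H3 and N1-H1 break. What happens here is a transfer of two hydrogens, one from ruthenium and one from nitrogen, to a carbonyl group. On the metal side, H3 sits on Ru3, and H1 sits on N1, the nitrogen of the amine arm. At the start Ru3 carries cymene and a tosylated ethylenediamine. The aldehyde partner carries C5 bonded to O6 on a benzene ring, whose para oxygen leads to an oxadiazole oxide ring. Both geometries and energies were computed with a neural network potential, OrbMol v2. The two molecules make up a single complex at the start and at the end. In the arrangement computed, the aromatic ring on C5 points away from the ring ligand of Ru3.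

The forecaster had the structures, the type of step, the method and a remark on the start, and no number. The forecaster judged that the starting form was a hydrogen-bonded pair, with H1 on N1 already held by O6, which polarised the carbonyl before any hydride moved. It reasoned that the tosyl group made the amide nitrogen a good electron donor to the metal (a mistake, as tosyl withdraws electrons and weakens that donation), leaving H3 on Ru3 rich and mobile, and it expected a concerted but uneven step in which H3 reached C5 first and H1 passed to O6 late, or only after the saddle point. It judged the aldehyde carbon unhindered and more electrophilic than a ketone carbon, since the withdrawing oxadiazole oxide ring blunted the donation of the para aryloxy oxygen. It reasoned that the aryl ring in this arrangement lost a stabilising contact with the cymene, which added a little to the barrier. It also noted that counting from a bound complex removed the benefit of association, yet it expected the intrinsic barrier to stay small. Finally, it reasoned that a low barrier and a favourable hydride transfer implied an early saddle point, with C5-H3 still long and Ru3-H3 stretched only a little, the metal keeping partial contact with the departing hydride.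

OrbMol v2 imitates ωB97M-V/def2-TZVPD, and a small network trained at that level on like steps corrected its electronic energies. The electronic energies include no zero-point energy, and a hydrogen moves in this step. The scale is gas-phase electronic energy, from the first minimum. This step has a 14.3 kcal/mol barrier. The start is one located arrangement of the partners, in one conformer, which need not be the lowest. End minus start is 0.9 kcal/mol, too little to call one the lower. The forecast of 7.0 kcal/mol for the barrier lay 7.3 kcal/mol too low.

The transferring hydride is read first. At the top of the barrier C5-H3 comes to 1.24 Å, and Ru3-H3 is 1.98 Å at the top of the barrier. For C5-H3 in the transition structure the guess stood at 1.60 Å, 0.36 Å too long, and the forecast of 1.72 Å for Ru3-H3 at the saddle came out 0.26 Å too short. The proton is read next. At the top of the barrier O6-H1 measures 1.41 Å, and at the top of the barrier N1-H1 stands at 1.12 Å. The angle Ru3-H3-C5 measures 143° at the top of the barrier, and at the top of the barrier the angle N1-H1-O6 comes to 166°. O6-C5 comes to 1.31 Å at the top of the barrier, and Ru3-N1 stands at 2.10 Å at the top of the barrier. At the saddle point the hydride lies nearer to carbon than to the metal but still bridges both, and the proton is on the move. Bond lengths at the start and the end are left out, as too few were checked. A stop on the way, at an ion pair in which only the hydride has moved, is not ruled out by this method, and it would mean a second saddle point.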